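The two reactions are `O=[N+]([O-])c1ccc([C@H:6]2[CH2:7][CH:3]=[N:9]2)cc1>>O=[N+]([O-])c1ccc(/[CH:6]=[N:9]/[CH:3]=[CH2:7])cc1` and `Fc1ccc([C@@H:6]2[CH2:7][CH:3]=[N:9]2)cc1>>Fc1ccc(/[CH:6]=[N:9]/[CH:3]=[CH2:7])cc1`.

One class holds both reactions shown: taken from left to right as drawn, either one is a four-electron ring opening of a 1-azetine.

The single change between the two structures is the group on C6: a 4-nitrophenyl group in the 4-nitrophenyl member, a 4-fluorophenyl group in the 4-fluorophenyl member. On the left-hand side of each reaction stands a four-membered ring of three carbon atoms and one nitrogen atom, with a double bond between carbon and nitrogen. On the right-hand side stands an open chain: the aryl group, then C6, N9, C3 and C7 in a row. The same bonds differ between the two sides for both members. C7-C6 breaks, and the ring is gone. N9-C6 rises to a double bond, and C7-C3 rises to a double bond. C3-N9 drops to a single bond. The changed group stands directly on C6 on each side, and C6 is an atom whose bonds change: on the left-hand side it is the ring carbon joined to N9 and C7, on the right-hand side the chain end bearing the aryl group. What tells the members apart lies further off: the nitro group or the fluorine atom sits at the para position of the benzene ring, opposite the carbon attached to C6.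

Lower means further towards the negative; at 1.0 kcal/mol or less apart, two reaction energies are too close to call; only the kind of energy changes; level and medium stay B3LYP-D3(BJ)/def2-SVP and the gas phase; the structures of reactants and products were optimised once, at B3LYP-D3(BJ)/def2-SVP, and their harmonic frequencies come from that level too; right-hand side less left-hand side, taken between the reactant and the product, each at its lowest located minimum: that is either member's reaction energy; free energy is meant at 298.15 K, with each molecule as an ideal gas at 1 atm.

In electronic energy, -15.0 kcal/mol is computed as the reaction energy of the 4-nitrophenyl member, -16.2 kcal/mol as that of the 4-fluorophenyl member, so that the 4-fluorophenyl member lies 1.2 kcal/mol lower.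

The 4-nitrophenyl member's reaction energy in free energy amounts to -15.8 kcal/mol, the 4-fluorophenyl member's to -17.0 kcal/mol; the two differ by 1.2 kcal/mol, with the 4-fluorophenyl member the lower.

Subtracting the 4-nitrophenyl member's reaction energy from the 4-fluorophenyl member's gives the energy of a formal exchange: the 4-fluorophenyl member's reaction forwards, the 4-nitrophenyl member's backwards.

On going from electronic energy to free energy the reaction energy of the 4-nitrophenyl member shifts by -0.8 kcal/mol, the one of the 4-fluorophenyl member by -0.8 kcal/mol: the difference stays at -1.2 kcal/mol, the same to the tenth.

For 313 pairs from 264 reactions of the class, by size, reaction energies shift by 1.5 kcal/mol in the median and differences change by 0.4 kcal/mol; eight in ten differences change by no more than 1.0 kcal/mol; a lower member can be named in electronic energy in 232 pairs: in free energy the same member is lower in 198, the other in none, and the call is too close in 34; that count includes this pair.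

For a pair of the class that was not counted, estimate the difference in free energy by the one in electronic energy; eight times out of ten the two lie within 1.0 kcal/mol; of the 232 ranked pairs the ranking survives in 198; for a single reaction energy the median shift is 1.5 kcal/mol, two times the difference's 0.4 kcal/mol or more; the accuracy of the harmonic treatment is not what these counts test.

In this pair the difference is the same to the tenth at both settings, within the rule's 1.0 kcal/mol; the ranking is the same both times: the 4-fluorophenyl member lies lower in electronic energy and in free energy.

How often such an estimate holds was counted on some computed cases of the class; for further cases it may hold less often.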